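`FC(F)(F)c1ccc([N:3]=[N+:8]=[N-:4])cc1.C/[CH:2]=[CH:5]\CC#N`

What does changing one group on N3 of an azide do to its addition across a carbon-carbon double bond? Two structures have to be read before any number can mean anything. One member is the 4-(trifluoromethyl)phenyl azide: `FC(F)(F)c1ccc([N:3]=[N+:8]=[N-:4])cc1.C/[CH:2]=[CH:5]\CC#N>>C[C@H:2]1[N:3](c2ccc(C(F)(F)F)cc2)[N:8]=[N:4][C@H:5]1CC#N`. The other is the trimethylsilyl azide: `C[Si](C)(C)[N:3]=[N+:8]=[N-:4].C/[CH:2]=[CH:5]\CC#N>>C[Si](C)(C)[N:3]1[N:8]=[N:4][C@H:5](CC#N)[C@@H:2]1C`. The partner is `C/[CH:2]=[CH:5]\CC#N` in both, and the azides are `[N-:4]=[N+:8]=[N:3]c1ccc(C(F)(F)F)cc1` and `C[Si](C)(C)[N:3]=[N+:8]=[N-:4]`. In each, N3-C2 forms and N4-C5 forms, C2-C5 and N3-N8 each drop to a single bond, and the reacting atoms close a ring of five atoms. The varied group sits directly on N3, an atom that gains a bond: an aryl carbon stands there in one member, a silicon in the other.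

What has to be known? Does the group alter the barrier, and by how much? Does it alter the transition state at N3 alone, or at the other end of the azide too?

Energies need a stated basis: what follows is electronic energy at ωB97M-V/def2-TZVP on geometries from B3LYP-D3(BJ)/def2-SVP in the gas phase, with each barrier counted from the separated molecules, wherever nothing else is named. For the two azides, from the trimethylsilyl member to the 4-(trifluoromethyl)phenyl member the barrier in electronic energy above the separated molecules at ωB97M-V/def2-TZVP//B3LYP-D3(BJ)/def2-SVP in the gas phase goes down by 3.9 kcal/mol, from 21.6 kcal/mol to 17.7 kcal/mol. A sceptic asks next whether that gap belongs to one method. The barrier in electronic energy above the separated molecules at B3LYP-D3(BJ)/def2-SVP in the gas phase for the 4-(trifluoromethyl)phenyl member, 11.1 kcal/mol, is lower than that for the trimethylsilyl member, 14.9 kcal/mol.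

A barrier leaves open where in the structures the members differ, and the transition states have to be opened up. For that, charges are IAO charges and bond orders are Wiberg bond orders in the IAO basis, at B3LYP-D3(BJ)/def2-SVP. Where on the path does each saddle point stand? The transition state is early in both members. Have the carbons C2 and C5 changed from one member to the other, and have the forming bonds come equally far? The two members are about the same in the mean share of their change in bond order that the two forming bonds have made, the charge on C2 and the charge on C5, all at the transition state.

The remaining questions concern what differs. Take the bond that the change touches directly, N3-C2. What charge does N3, the atom bearing the group, hold at the saddle point? The charge on N3 at the transition state of the 4-(trifluoromethyl)phenyl member, -0.19 e, is more positive than that at the transition state of the trimethylsilyl member, -0.43 e. How evenly do the two new bonds grow in each member? The synchronicity at the transition state of the trimethylsilyl member, 0.98, is larger than that at the transition state of the 4-(trifluoromethyl)phenyl member, 0.91. Where does each step end? The reaction energy in electronic energy between the separate, relaxed molecules of the two sides at ωB97M-V/def2-TZVP//B3LYP-D3(BJ)/def2-SVP in the gas phase for the 4-(trifluoromethyl)phenyl member, -32.8 kcal/mol, is lower than that for the trimethylsilyl member, -26.4 kcal/mol.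

That leaves N4, two bonds away from N3 and the atom that forms N4-C5. Does the change reach it? The charge on N4 at the transition state of the 4-(trifluoromethyl)phenyl member, -0.15 e, is more positive than that at the transition state of the trimethylsilyl member, -0.21 e. Does the charge on N4 at the transition state go along with the barrier in this pair? In this pair the lower barrier in electronic energy above the separated molecules at ωB97M-V/def2-TZVP//B3LYP-D3(BJ)/def2-SVP in the gas phase goes with the less negative charge on N4 at the transition state.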